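The forecaster could see the drawn structures and the bonds that change, and it could see no number from the calculation: no energy, no length, no bond order. The drawing runs `C[C:1]1(C)[N:2]=[N:9][C:5](C#N)(C#N)[S:6]1>>C[C:1](C)=[S+:6][C-:5](C#N)C#N.[N:2]#[N:9]`. As drawn, from left to right, this step is a loss of dinitrogen from a 2,5-dihydro-1,3,4-thiadiazole to a reactive thiocarbonyl ylide, which goes on to a thiirane in the Barton-Kellogg olefination.

The ring has five atoms: C1, N2, N9, C5 and S6. C1 carries two methyl groups, C5 carries two cyano groups, and S6 joins the two carbons. C1-N2 and N9-C5 break, N2-N9 rises to a triple bond as N2 and N9 leave as dinitrogen, and the drawn product has C1 double-bonded to S6, a positive charge on S6 and a negative charge on C5.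

The forecaster reasoned that positive character on C1 would be absorbed by the sulfur lone pair and the methyl groups. The forecaster expected negative character on C5 to spread into the cyano groups. It expected the cationic end to develop more easily than the anionic end, so C1-N2 should stretch further than N9-C5 at the transition state. The forecaster reasoned that dinitrogen should be an exceptionally good leaving group and that the ylide should be stabilised, and it expected a barrier that mild warming could pass. The forecaster judged that a strongly downhill step should keep the transition state from being late. It expected the stretching of both bonds to keep it from being early, and it concluded that the transition state would be central.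

Now for what a working chemist wants from the calculation, starting with the energies. Energies are given in enthalpy at ωB97M-V/def2-TZVP//B3LYP-D3(BJ)/def2-SVP in the gas phase, unless something else is named, and a barrier is counted from the minimum at the reactant end of the path. Across the whole step the calculation arrives at a reaction energy in enthalpy between the minima at the two ends of the path at ωB97M-V/def2-TZVP//B3LYP-D3(BJ)/def2-SVP in the gas phase that comes to -20.9 kcal/mol. The climb is the next question. In the calculation, on the geometries optimised at B3LYP-D3(BJ)/def2-SVP, the saddle point's and those of the minima on both sides, the barrier in enthalpy above the minimum at the reactant end of the path in the gas phase comes to 7.9 kcal/mol at B3LYP-D3(BJ)/def2-SVP, 14.9 kcal/mol at M06-2X/6-31G(d), 12.7 kcal/mol at PBE0-D3(BJ)/def2-SVP, 15.8 kcal/mol at ωB97X-D/def2-SVP and 13.6 kcal/mol at ωB97M-V/def2-TZVP. The blind forecast of 22.0 kcal/mol for the barrier in enthalpy above the minimum at the reactant end of the path at ωB97M-V/def2-TZVP//B3LYP-D3(BJ)/def2-SVP in the gas phase was 8.4 kcal/mol too high.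

Next I look at the saddle point itself, the structure at the top of that climb. It has a single imaginary frequency of 389i cm-1, and the path runs in one stage. I take the two breaking bonds one at a time. The calculation has C1-N2 at 1.47 Å at the reactant end of the path and C1-N2 at 1.78 Å at the transition state. The forecast of 2.10 Å for C1-N2 was 0.32 Å too long. For the other breaking bond it has N9-C5 at 1.57 Å at the reactant end of the path and N9-C5 at 2.33 Å at the transition state. The forecast of 1.90 Å for N9-C5 was 0.43 Å too short. N9-C5 at the transition state, 2.33 Å, is longer than C1-N2, 1.78 Å.

Bond orders give a second reading of the same structure. By bond order is meant the Wiberg bond order in the IAO basis, by charge the IAO charge, at B3LYP-D3(BJ)/def2-SVP. The two breaking bonds show a bond order of 0.56 for C1-N2 at the transition state and a bond order of 0.28 for N9-C5. Elsewhere in the ring the structure shows a bond order of 1.09 for C1-S6 and a bond order of 2.53 for N2-N9.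

How far has each breaking bond come? C1-N2 has made 44% of its change in bond order, and N9-C5 has made 68% of its change in bond order. N9-C5 is further along than C1-N2 at the transition state. The same structure carries a synchronicity of 0.78 at the transition state. One more reading comes from the motion at the saddle point: C1-N2 makes up 86% of the stretching of the two breaking bonds in the imaginary mode, and N9-C5 makes up 14% of the stretching of the two breaking bonds in the imaginary mode. On average the two breaking bonds stand at 56% of their change in bond order at the transition state. The blind forecast that the transition state would be central holds: the saddle point is central.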